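In `CC[C:4]#[N+:8][N-:9]C.CS[C:7]#[CH:5]>>CC[c:4]1[n:8][n:9](C)[c:7](SC)[cH:5]1` two bonds have to be made, C4-C5 and N9-C7, and no bond has to break outright. C4-N8 and C5-C7 are triple bonds on the left of the arrow and ring bonds on the right. Where do the substituents stand? C4 carries the ethyl group, N9 the methyl group, C7 the methylthio group, and C5 keeps its hydrogen. Walk round the product and you count five ring atoms: C4, N8, N9, C7, C5. The step drawn here, read from left to right, is a 1,3-dipolar cycloaddition of a nitrile imine to an alkyne.

Now to the calculation. At the saddle point the reacting atoms form a ring of five atoms. That saddle point and the minima on both sides were optimised at B3LYP-D3(BJ)/def2-SVP, in the gas phase, and every other level you meet today is a single point on those geometries. So what should you ask? How high is the barrier at the geometry's own level? What number does each of the other levels give for it? And what becomes of the reaction energy?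

Unless something else is named, an energy here is an electronic energy at B3LYP-D3(BJ)/def2-SVP in the gas phase and a barrier is counted from the separated molecules. Take the geometry's own level, and the saddle point stands at a barrier of 1.0 kcal/mol at B3LYP-D3(BJ)/def2-SVP in the gas phase, in electronic energy, above the separated molecules. What if you start from the two partners once they have met? The calculation then shows a barrier of 5.8 kcal/mol at B3LYP-D3(BJ)/def2-SVP in the gas phase, in electronic energy, above the complex of the two partners. Counted from the complex of the two partners the barrier in electronic energy at B3LYP-D3(BJ)/def2-SVP in the gas phase is 4.8 kcal/mol higher than counted from the separated molecules. Keep basis-set superposition in mind: with a double-zeta basis, partners that sit close use each other's basis functions, so the complex and the saddle point both come out a few kcal/mol too low relative to the separated molecules.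

On to the other levels, one at a time. Keep the basis set, take away the dispersion term, and on those same geometries you find a barrier of 7.3 kcal/mol at B3LYP/def2-SVP//B3LYP-D3(BJ)/def2-SVP in the gas phase, in electronic energy, above the separated molecules. Change both functional and basis set, and you arrive at a barrier of 2.5 kcal/mol at PBE0-D3(BJ)/def2-TZVP//B3LYP-D3(BJ)/def2-SVP in the gas phase, in electronic energy, above the separated molecules.

What about the far end of the step, the ring product against the two reactants? The geometry's own level has a reaction energy of -111.6 kcal/mol at B3LYP-D3(BJ)/def2-SVP in the gas phase, in electronic energy, between the separate, relaxed molecules of the two sides. With the dispersion term taken away, on those same geometries you find a reaction energy of -104.2 kcal/mol at B3LYP/def2-SVP//B3LYP-D3(BJ)/def2-SVP in the gas phase, in electronic energy, between the separate, relaxed molecules of the two sides. The remaining level yields a reaction energy of -114.9 kcal/mol at PBE0-D3(BJ)/def2-TZVP//B3LYP-D3(BJ)/def2-SVP in the gas phase, in electronic energy, between the separate, relaxed molecules of the two sides.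

Now return to the barrier and set each level against the geometry's own, in the same order. What does the dispersion term do here? At B3LYP-D3(BJ)/def2-SVP, in electronic energy, the D3(BJ) dispersion term lowers the barrier, counted from the separated molecules, by 6.3 kcal/mol. And the remaining single point? Going from B3LYP-D3(BJ)/def2-SVP to PBE0-D3(BJ)/def2-TZVP//B3LYP-D3(BJ)/def2-SVP, in electronic energy in the gas phase, raises the barrier, counted from the separated molecules, by 1.5 kcal/mol.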